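The case under discussion is `C[C@@:6]1([CH:4]2[CH2:1][CH2:3][N:5]([C:7](O)=[O:2])[CH2:8][CH2:9]2)O[C@H]1c1ccc(Cl)cc1`. OrbMol v2 (a neural network potential) gave both energies and geometries. Begin at the chlorine, which sits on the phenyl ring opposite the point of attachment. That ring is bonded to the unlabelled epoxide carbon, whose partner in the epoxide, C6, also carries a methyl group. C6 is bonded to C4, and C4 belongs to a piperidine ring that runs through C1, C3, N5, C8 and C9 and back to C4. Across the ring from C4, N5 carries C7, the carbon of a carbamic acid group, with O2 doubly bonded to it and a hydroxyl beside it. The motion is a piperidine ring passing out of its chair. The epoxide thus hangs from C4 at one end of the ring, and the carbamic acid hangs from N5 at the other. The drawing leaves several matters open. Which forms does the ring take at the two ends of the step? Where does C6 stand on C4 at the start? How deep is the pucker along the way? Does N5 leave the plane of its three neighbours at the transition state? And what does the step cost?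

A chair lies at the start and a twist-boat at the end. In the chair, C6 on C4 is equatorial. At the transition state the total pucker of the ring comes to 0.61 Å; it is 0.56 Å in the chair and 0.76 Å in the twist-boat. At the saddle point the departure from flat about N5-C7 comes to about 0°. Barriers start from the starting form, as gas-phase electronic energy. The forward step carries a barrier of 6.7 kcal/mol. The path began from a single starting conformer. The second minimum sits 3.7 kcal/mol above the first. The potential stands in for ωB97M-V with def2-TZVPD. The twist-boat is held by 3.0 kcal/mol for the reverse step. The other chair lies beyond this step and was not computed.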